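As drawn, the two reactants `[H]/N=[CH:8]\[N:1](C)[C:4](N)=[C:2](C)C` and `[H]/N=[CH:8]\[N:1](C)[C:4](C)=[C:2](C)C` share one skeleton. N1 carries a methyl group, the formimidoyl carbon C8 and the alkene carbon C4; C4 is doubly bonded to C2, which bears two methyl groups. Between reactant and product N1-C8 breaks and C2-C8 forms. In the drawn structures C4-C2 drops to a single bond and N1-C4 rises to a double bond. The reacting atoms N1, C4, C2 and C8 make a ring of four atoms at the transition state. The labelled reaction of the amino member is `[H]/N=[CH:8]\[N:1](C)[C:4](N)=[C:2](C)C>>[H]/N=[CH:8]\[C:2](C)(C)/[C:4](N)=[N:1]/C`. The one change is the group on C4, amino in one member and methyl in the other. C4 gains and loses no bond to C8, and it is bonded directly to both N1 and C2, the two atoms between which C8 changes its place.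

From the structures alone, the forecaster reasoned that an electron-donating group on C4 should push density onto C2 and make it a better nucleophile toward C8. It reasoned that the same group would support the emerging double-bond character between N1 and C4. The forecaster argued that the amino group would do both, and that the product would profit from an amino group conjugated with the new carbon-nitrogen double bond. The methyl group was expected to offer only weak donation. The forecaster judged the difference to be electronic in kind, and it expected a clear gap in favour of the amino member.

For the energies, the level is B3LYP-D3/TZVP in the gas phase and the energies are given in electronic energy, unless something else is named; a barrier is counted from the reactant as the data set optimised it on its own. The energies are the RGD1 data set's own, at B3LYP-D3/TZVP; the set assigned each saddle point to its reaction with a trained classifier and reports no path followed from any of them at a DFT level; bond orders and charges are ours, at B3LYP-D3(BJ)/def2-SVP on the data set's geometries. The calculation gives the effect of the change directly: the barrier in electronic energy at B3LYP-D3/TZVP in the gas phase (above the reactant as the data set optimised it on its own) of the amino member lies 7.6 kcal/mol below that of the methyl member. On which member it is: the blind forecast that the amino member would have the lower barrier holds: the barrier in electronic energy at B3LYP-D3/TZVP in the gas phase (above the reactant as the data set optimised it on its own) for the methyl member, 53.8 kcal/mol, is higher than that for the amino member, 46.2 kcal/mol. On the size of the gap: the blind forecast of 4.0 kcal/mol for the gap by which the amino member would lie below the other, both barriers taken in electronic energy at B3LYP-D3/TZVP in the gas phase (above the reactant as the data set optimised it on its own), came out 3.6 kcal/mol too small.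

The product side comes next, where the amino group stands on the carbon of the new double bond: the reaction energy in electronic energy at B3LYP-D3/TZVP in the gas phase (between the molecules of the two sides, each as the data set optimised it on its own) for the methyl member, 5.0 kcal/mol, is higher than that for the amino member, -2.7 kcal/mol.

The two transition states can then be set side by side, and bond orders are Wiberg bond orders in the IAO basis and charges are IAO charges, at B3LYP-D3(BJ)/def2-SVP on the data set's geometries. In the calculation, the transition state is central in both members. For the forming bond, which involves C2, the calculation gives that C2-C8 at the transition state of the methyl member, 1.90 Å, is shorter than that bond at the transition state of the amino member, 1.94 Å. Within each member the two bonds to C8 compare as follows: at the transition state of the amino member, N1-C8 is less advanced than C2-C8, and at the transition state of the methyl member, C2-C8 is further along than N1-C8. On the breaking bond and on C8 itself, the two members are about the same in the N1-C8 distance and the charge on C8, all at the transition state.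

What remains are the two atoms bonded to C4. For the carbon that takes up C8, the calculation gives that the charge on C2 at the transition state of the amino member, -0.12 e, is more negative than that at the transition state of the methyl member, -0.08 e. For the nitrogen that gives C8 up, it gives that the charge on N1 at the transition state of the methyl member, -0.09 e, is more positive than that at the transition state of the amino member, -0.15 e. Which charge on N1 goes with which barrier in this pair? In this pair the lower barrier in electronic energy at B3LYP-D3/TZVP in the gas phase goes with the more negative charge on N1 at the transition state.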